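`COC/[CH:5]=[CH:9]/[CH:6]=[CH:1]/CCC[CH:4]=[CH2:7]`

A: In the reactant, C5 carries a methoxymethyl group and C1 carries a chain of three methylene groups. That chain ends at C4, and C7 is the methylene end of the alkene there. C9 and C6 lie between C5 and C1 and carry only hydrogen. The step as drawn is `COC/[CH:5]=[CH:9]/[CH:6]=[CH:1]/CCC[CH:4]=[CH2:7]>>COC[C@@H:5]1[CH2:7][C@H:4]2CCC[C@@H:1]2[CH:6]=[CH:9]1`.

B: What kind of step is that?

A: The step drawn here, read from left to right, is an intramolecular Diels-Alder reaction.

B: Which bonds change?

A: C1-C4 forms and C5-C7 forms. C6-C9 rises to a double bond. C1-C6 drops to a single bond, C9-C5 drops to a single bond, and C4-C7 drops to a single bond. As drawn, the product has a six-membered ring fused to a five-membered ring.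

B: What shape does the saddle point take?

A: It is trans: the two rings meet at a reacting carbon-carbon bond, and the ring fusion is trans.

B: What would one expect from the structures alone?

A: The forecaster judged that the methoxymethyl group would donate only weakly. It thought the plain alkene would bring no activation either. The forecaster reasoned that the barrier would come mostly from the intrinsic cost of the reaction. It thought the tether would offset part of that cost by pre-organising the partners. The forecaster argued that bending the short tether into the trans fusion would add to the barrier.

B: And the energy of the whole step?

A: The forecaster reasoned that trading two pi bonds for two sigma bonds would release energy. It thought the fused rings and the trans fusion would take some of that back.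

B: How high is the climb, then?

A: Unless something else is named, an energy here is an electronic energy at ωB97M-V/def2-TZVP on geometries from B3LYP-D3(BJ)/def2-SVP in the gas phase and a barrier is counted from the reactant at its lowest located minimum. The calculation arrives at a 28.9 kcal/mol barrier above the reactant at its lowest located minimum, in electronic energy at ωB97M-V/def2-TZVP//B3LYP-D3(BJ)/def2-SVP in the gas phase. The blind forecast of 27.0 kcal/mol for the barrier in electronic energy above the reactant at its lowest located minimum at ωB97M-V/def2-TZVP//B3LYP-D3(BJ)/def2-SVP in the gas phase turned out 1.9 kcal/mol too low, which counts as a hit.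

B: What do other levels give on the same geometries?

A: The barrier in electronic energy above the reactant at its lowest located minimum in the gas phase, always with the saddle point and the minima on both sides as optimised at B3LYP-D3(BJ)/def2-SVP, comes to 24.7 kcal/mol at B3LYP-D3(BJ)/def2-SVP, 26.1 kcal/mol at M06-2X/6-31G(d), 22.5 kcal/mol at PBE0-D3(BJ)/def2-SVP, 23.8 kcal/mol at PBE0-D3(BJ)/def2-TZVP and 28.9 kcal/mol at ωB97M-V/def2-TZVP.

B: Measured from the geometry's own level?

A: From B3LYP-D3(BJ)/def2-SVP to M06-2X/6-31G(d)//B3LYP-D3(BJ)/def2-SVP the barrier, counted from the reactant at its lowest located minimum, rises by 1.4 kcal/mol; both barriers are in electronic energy in the gas phase.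

B: The next one?

A: From B3LYP-D3(BJ)/def2-SVP to PBE0-D3(BJ)/def2-SVP//B3LYP-D3(BJ)/def2-SVP the barrier, counted from the reactant at its lowest located minimum, falls by 2.2 kcal/mol; both barriers are in electronic energy in the gas phase.

B: And the last?

A: From B3LYP-D3(BJ)/def2-SVP to PBE0-D3(BJ)/def2-TZVP//B3LYP-D3(BJ)/def2-SVP the barrier, counted from the reactant at its lowest located minimum, moves by 0.9 kcal/mol: the two values count as about the same; both barriers are in electronic energy in the gas phase.

B: Where does the step lead?

A: The step has a reaction energy that comes to -32.2 kcal/mol between the minima at the two ends of the path, in electronic energy at ωB97M-V/def2-TZVP//B3LYP-D3(BJ)/def2-SVP in the gas phase. It has a reaction energy that comes to -28.1 kcal/mol between the minima at the two ends of the path, in electronic energy at B3LYP-D3(BJ)/def2-SVP in the gas phase. The calculation adds a reaction energy that comes to -34.5 kcal/mol between the reactant and the product, each at its lowest located minimum, in electronic energy at ωB97M-V/def2-TZVP//B3LYP-D3(BJ)/def2-SVP in the gas phase. The blind forecast of -36.0 kcal/mol for the reaction energy in electronic energy between the reactant and the product, each at its lowest located minimum at ωB97M-V/def2-TZVP//B3LYP-D3(BJ)/def2-SVP in the gas phase turned out 1.5 kcal/mol too low, which counts as a hit.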